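The question is what replacing the benzyl group of `O=[c:1]1[o:3][c:7](-c2ccc(Cc3ccccc3)o2)[n:2][s:9]1` by the 3,5-difluorophenyl group of `O=c1oc(-c2ccc(-c3cc(F)cc(F)c3)o2)ns1` does to the step that expels carbon dioxide from the five-membered ring.

The answer starts from the drawn structures. The ring holds C1, O3, C7, N2 and S9. C1 carries the carbonyl oxygen and is bonded to O3 and S9, while C7 is bonded to O3 and N2 and carries a furan ring. The step is `O=[c:1]1[o:3][c:7](-c2ccc(Cc3ccccc3)o2)[n:2][s:9]1>>O=[C:1]=[O:3].c1ccc(Cc2ccc([C:7]#[N+:2][S-:9])o2)cc1`. C7-O3 and S9-C1 break, C1-O3 rises to a double bond, and C7-N2 rises to a triple bond as drawn.

The change sits on the far carbon of the furan. The rest of the furan separates that carbon from the reacting atoms, so the varied group stands on no atom that gains or loses a bond and next to none. In the benzyl member a methylene links a phenyl ring to that carbon. In the 3,5-difluorophenyl member the aryl ring, with its two fluorine atoms, is bonded to it directly.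

The forecaster reasoned that the aryl group would be conjugated with the furan and would pull a little density from it and from C7. It thought the furan would then donate less well into the forming dipole. The forecaster judged the benzyl group to be insulated by a saturated carbon and close to a weakly donating alkyl group. The forecaster reasoned that the varied group would sit too far from the breaking bonds for a strong effect. It expected the two barriers to come out about the same, with the benzyl member nominally the lower.

What follows is electronic energy at ωB97M-V/def2-TZVP on geometries from B3LYP-D3(BJ)/def2-SVP in the gas phase wherever nothing else is named, with each barrier counted from the reactant at its lowest located minimum. The blind forecast that the two barriers would come out about the same does not hold: the barrier in electronic energy above the reactant at its lowest located minimum at ωB97M-V/def2-TZVP//B3LYP-D3(BJ)/def2-SVP in the gas phase for the benzyl member, 42.7 kcal/mol, is lower than that for the 3,5-difluorophenyl member, 43.9 kcal/mol. As to the size of the gap, the blind forecast of 0.4 kcal/mol for the gap between the two barriers in electronic energy above the reactant at its lowest located minimum at ωB97M-V/def2-TZVP//B3LYP-D3(BJ)/def2-SVP in the gas phase came out 0.8 kcal/mol too small. From one member to the other, the barrier in electronic energy above the reactant at its lowest located minimum at ωB97M-V/def2-TZVP//B3LYP-D3(BJ)/def2-SVP in the gas phase of the benzyl member lies 1.2 kcal/mol below that of the 3,5-difluorophenyl member.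

Now the transition states. By bond order is meant the Wiberg bond order in the IAO basis, by charge the IAO charge, at B3LYP-D3(BJ)/def2-SVP. The varied group hangs on the furan, and the furan hangs on C7. The bond to ask about next is C7-O3, which ends at that carbon, and then S9-C1 on the other side of the ring. C7-O3 is further along than S9-C1 at the transition state of the benzyl member, and at the transition state of the 3,5-difluorophenyl member, C7-O3 is further along than S9-C1. As for the position along the path, the transition state is late in both members. Taking the bonds and the reacting atoms in turn, the two members are about the same in the share of its change in bond order that C7-O3 has made, the share of its change in bond order that S9-C1 has made, the charge on C7, the charge on S9, the charge on C1 and the charge on O3, all at the transition state.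

The step ends with carbon dioxide and `[S-][N+]#Cc1ccc(Cc2ccccc2)o1` or `Fc1cc(F)cc(-c2ccc(C#[N+][S-])o2)c1`. The reaction energy in electronic energy between the separate, relaxed molecules of the two sides at ωB97M-V/def2-TZVP//B3LYP-D3(BJ)/def2-SVP in the gas phase for the 3,5-difluorophenyl member, 22.2 kcal/mol, and that for the benzyl member, 21.8 kcal/mol, are about the same.

One comparison of the two barriers remains. The barrier in electronic energy above the reactant at its lowest located minimum at B3LYP-D3(BJ)/def2-SVP in the gas phase for the 3,5-difluorophenyl member, 35.4 kcal/mol, and that for the benzyl member, 35.0 kcal/mol, are about the same.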